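Bonds to make and break in `N#[C:7][CH:6](N)[NH:5][N:9]=O>>[H]/[N:5]=[CH:6]/N.N#[C:7][N:9]=O`: N9-C7 forms, C6-C7 breaks, N5-N9 breaks, and C6-N5 rises to a double bond. In this step a carbon-nitrogen bond forms, a carbon-carbon bond breaks, a nitrogen-nitrogen bond breaks and a carbon-nitrogen single bond becomes a double bond; the steps of its class, steps that start from one molecule, taken from a public data set and computed anew, all share this pattern of bonds between the same elements. Of a structure only the changing bonds, and which of them have an atom in common, decide on membership; 9 non-hydrogen atoms is the largest member's size. The reactant `N#[C:7][CH:6](N)[NH:5][N:9]=O` is a single open-chain molecule, and C6 is its hub: a saturated carbon bearing one hydrogen, an amino group, the cyano group through C7, and N5. N5 is an amine nitrogen with one hydrogen of its own, and its other neighbour is N9. N9 is the nitrogen of a nitroso group, doubly bonded to oxygen. C7 carries the triple bond to the cyano nitrogen. Two atoms, C6 and N5, lie between C7 and N9 along the chain. No atom carries a formal charge in any of the three structures. At the saddle point the reacting atoms C6, C7, N9 and N5 form a ring of four atoms. Two molecules come out of the one. In `N#[C:7][N:9]=O` the new link is N9-C7: the cyano carbon C7 now bears the nitroso nitrogen N9. In `[H]/[N:5]=[CH:6]/N` the new feature is the double bond C6-N5: C6 now bears its hydrogen, the amino group and N5, and N5 bears its hydrogen and C6.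

Measured from the minimum at the reactant end of the path, the two barriers share one level, B3LYP-D3(BJ)/def2-SVP, which also gave geometries and harmonic frequencies; the gas counts as ideal, 1 atm, 298.15 K; in this class one molecule passes through the saddle point. To the electronic barrier are added the changes in zero-point energy and thermal enthalpy and the entropy term, which is minus the temperature times the change in entropy. This step's barrier goes from 48.5 kcal/mol in electronic energy to 45.5 kcal/mol in free energy: by -3.0 kcal/mol. A lone molecule gives up neither its translation nor much of its rotation on the way up, so the entropy term stays small: -0.9 kcal/mol. 55 steps of the class are counted: their median correction is -2.7 kcal/mol, and four of five run from -4.3 kcal/mol to -1.0 kcal/mol; this step's correction lies inside that range. On a further step of the class take 2.7 kcal/mol off the electronic barrier and keep a margin of 1.7 kcal/mol: that held in at least four of five counted steps. What the median correction gives here, 45.8 kcal/mol, misses the computed 45.5 kcal/mol by 0.3 kcal/mol: inside the margin.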